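`Clc1cc(c(C(N[CH2:4][C:2]2([N:8]3CCC3)[CH2:6][CH2:3][N:1]([CH2:5][CH2:7]2)S(CCC)(=O)=O)=O)cc1)Cl`

The ring C3-C6-C2-C7-C5-N1 is the part that moves in this molecule:

`Clc1cc(c(C(N[CH2:4][C:2]2([N:8]3CCC3)[CH2:6][CH2:3][N:1]([CH2:5][CH2:7]2)S(CCC)(=O)=O)=O)cc1)Cl`

N1 carries the propylsulfonyl group. C2, opposite N1 in the ring, carries both N8 of an azetidine ring and the methylene carbon C4, which leads through an amide to a dichlorophenyl ring. What happens here is a piperidine ring passing out of its chair. In the chair, C4 on C2 is equatorial and N8 on C2 is axial. Both energies and geometries rest on a neural network potential named OrbMol v2.

The forecaster took the ordinary climb of a saturated ring from chair to twist form as the reference and then looked for what would shift it. The strongly withdrawing sulfonyl group on N1 was judged to leave that nitrogen flattened and easy to invert, with softer ring torsions and no axial hydrogen to eclipse, and on balance the crest seemed likely to fall a little. At C2, the axial N8 ring and the equatorial C4 arm were thought to crowd the chair, with N8 pressing on the axial hydrogens across the ring; twisting would relieve part of this, yet passage over the crest would force a substituent to eclipse bonds on C6 or C7, and the forecaster let these effects cancel at the barrier while the end form gained a little. The amide hydrogen was pictured as bonding internally to N8, a contact held by the gauche relationship at C2 that ought to survive the motion with little net change. In the gas phase, the twist form might also let the amide hydrogen or the aryl ring approach the sulfonyl oxygens for a little extra stabilisation. The forecaster therefore settled on a barrier a little below the reference and an end form moderately above the start.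

The potential was built to copy ωB97M-V in def2-TZVPD. A chair stands at the start and a boat-like form at the end. The total pucker of the ring moves from 0.58 Å through 0.57 Å at the transition state to 0.72 Å. At the saddle point the total of the bond angles around N1 comes to 360°; it is about 345° in the chair and about 360° in the boat-like form. Barriers count from the first minimum, in gas-phase electronic energy. The path crosses a saddle point 8.6 kcal/mol above the start. The path was traced from one starting conformer. The guess for the barrier, 9.5 kcal/mol, came out 0.9 kcal/mol too high. The second minimum sits 5.5 kcal/mol above the first. The forecast of 4.5 kcal/mol for the end minus the start ended up 1.0 kcal/mol too low. The same crest presents a barrier of 3.1 kcal/mol for the way back. Whether this chair is the lower of the two was not computed. This is the first leg of a ring inversion; the way on to the other chair was not computed.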